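Start with what the drawing can vouch for: `C/[N:4]=[C:2](\C)[O:1][c:3]1ccccc1C1CC1>>C[N:4]([C:2](C)=[O:1])[c:3]1ccccc1C1CC1`. On the left, C2 carries a methyl group, N4 carries another, and O1 links C2 to the ring carbon C3. The ring atom next to C3 bears a cyclopropyl group. What must change? The C3-N4 bond forms and the C3-O1 bond breaks, while O1-C2 rises to a double bond and C2-N4 drops to a single bond. The step drawn here, read from left to right, is a Chapman rearrangement.

What could one say before any calculation? The forecaster reasoned that the lone pair of N4 would add to C3 in a nucleophilic aromatic fashion. It reasoned that the ring would offer no group to stabilise negative charge building there. The cyclopropyl group was expected to raise the climb slightly. The forecaster concluded that the cost would exceed that of a bond rotation or a proton shift. For the overall energy change, the forecaster argued that the new carbon-oxygen double bond would be strong and that the new bond at N4 would compensate for the one lost at O1. It expected the amide to lie clearly beneath its isomer.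

How high is the saddle point, and in which kind of energy? Here energies are given in electronic energy at ωB97M-V/def2-TZVP//B3LYP-D3(BJ)/def2-SVP in the gas phase, unless something else is named, and a barrier is counted from the reactant at its lowest located minimum. The calculation finds a barrier of 42.0 kcal/mol in electronic energy above the reactant at its lowest located minimum at ωB97M-V/def2-TZVP//B3LYP-D3(BJ)/def2-SVP in the gas phase. The blind forecast of 38.0 kcal/mol for the barrier in electronic energy above the reactant at its lowest located minimum at ωB97M-V/def2-TZVP//B3LYP-D3(BJ)/def2-SVP in the gas phase was 4.0 kcal/mol too low.

That figure describes a motionless molecule, so what happens once vibrations count? Zero-point correction brings a barrier of 40.4 kcal/mol in electronic energy with zero-point energy above the reactant at its lowest located minimum at ωB97M-V/def2-TZVP//B3LYP-D3(BJ)/def2-SVP in the gas phase. Thermal terms then leave a barrier of 40.3 kcal/mol in enthalpy above the reactant at its lowest located minimum at ωB97M-V/def2-TZVP//B3LYP-D3(BJ)/def2-SVP in the gas phase. What of the free energy? The harmonic treatment yields a barrier of 41.0 kcal/mol in free energy (harmonic, 1 atm) above the reactant at its lowest located minimum at ωB97M-V/def2-TZVP//B3LYP-D3(BJ)/def2-SVP in the gas phase. Handling the low modes separately yields a barrier of 40.6 kcal/mol in free energy (low modes after Grimme, 1 atm) above the reactant at its lowest located minimum at ωB97M-V/def2-TZVP//B3LYP-D3(BJ)/def2-SVP in the gas phase.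

One convention remains to be questioned. The standard state of a free energy for a dissolved species is a reference concentration of a mole per litre, and it replaces the reference pressure of an atmosphere. The harmonic route now stands at a barrier of 41.0 kcal/mol in free energy (harmonic, 1 M) above the reactant at its lowest located minimum at ωB97M-V/def2-TZVP//B3LYP-D3(BJ)/def2-SVP in the gas phase. The other route stands at a barrier of 40.6 kcal/mol in free energy (low modes after Grimme, 1 M) above the reactant at its lowest located minimum at ωB97M-V/def2-TZVP//B3LYP-D3(BJ)/def2-SVP in the gas phase.

Where does the step lead? The path ends with a reaction energy of -17.2 kcal/mol in electronic energy between the minima at the two ends of the path at ωB97M-V/def2-TZVP//B3LYP-D3(BJ)/def2-SVP in the gas phase. The geometry level gives a reaction energy of -18.1 kcal/mol in electronic energy between the minima at the two ends of the path at B3LYP-D3(BJ)/def2-SVP in the gas phase. The isolated species show a reaction energy of -20.0 kcal/mol in electronic energy between the separate, relaxed molecules of the two sides at ωB97M-V/def2-TZVP//B3LYP-D3(BJ)/def2-SVP in the gas phase. The blind forecast of -16.0 kcal/mol for the reaction energy in electronic energy between the separate, relaxed molecules of the two sides at ωB97M-V/def2-TZVP//B3LYP-D3(BJ)/def2-SVP in the gas phase was 4.0 kcal/mol too high.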